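Notes to self, one step to run in my head: `c1c(-c2ccc(cc2)Br)nc2[n:7]c[nH]c(n12)=O.C[CH2:9][Br:3]>>O=c1[nH]c[n+:7]([CH2:9]C)c2nc(-c3ccc(cc3)Br)cn12.[Br-:3]`.

The forecaster pictured one backside attack by the lone pair of N7 on the primary carbon C9. It reasoned that two neutral molecules would become a cation and a bromide anion and that this charge separation would govern the outcome. The forecaster judged N7 to be a moderately good nucleophile of the pyridine type. It expected the bridgehead nitrogen to feed electron density toward N7 and the ring carbonyl group to temper that. It expected the positive charge to spread over the conjugated bicycle. The forecaster thought the methyl group on C9 would hinder the backside approach and raise the barrier relative to a methyl halide. It reasoned that dipole attraction between the partners should offset part of the barrier. The forecaster concluded with one estimate for the barrier.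

The forecaster reasoned that the ionic product side would lie high in energy, so the transition state should be late. It argued that the bromine should have gone a good distance before the charge was adequately stabilised. The forecaster guessed one length each for N7-C9 and C9-Br3 at the saddle point on that reasoning.

Reading the drawing: N7-C9 forms and C9-Br3 breaks, N7 carries a formal positive charge in the product, and bromide stands apart as the anion. In kind, the step is an SN2 attack on an alkyl halide by the ring nitrogen of a pyridine-type ring.

Now the calculation. A neural network potential named OrbMol v2 gave the energies and structures. Energies are gas-phase electronic energy, measured from the isolated molecules, where nothing else is named.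

How high is the climb? The calculation shows a barrier of 36.9 kcal/mol. The blind guess of 26.0 kcal/mol for the barrier lies 10.9 kcal/mol under the calculated value. A single starting conformer lies behind the barrier.

Next, the bonds themselves. The charges and the Wiberg bond orders come from GFN2-xTB. The saddle point has N7-C9 with a bond order of 0.39 at the saddle and C9-Br3 with a bond order of 0.46.

Now the carbon-bromine distance. Bromoethane has a C9-Br3 separation of 1.96 Å at the reactant end of the path, and the saddle point shows C9-Br3 at 2.61 Å at the saddle. The forecast of 2.50 Å for C9-Br3 is 0.11 Å shorter than the calculated value.

On the nitrogen side, the product has N7-C9 of length 1.49 Å in the path's last minimum, and the saddle point has an N7-C9 length of 1.90 Å at the saddle point. The guess of 2.03 Å for N7-C9 is 0.13 Å longer than the calculated value. The potential was trained to match ωB97M-V with def2-TZVPD.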